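I start at the reactant end, with every bond still as drawn. The molecule is `C#[C:1][N@H+:3](C=C)[O-:2]`. I read it atom by atom. N3 is the centre. It carries a hydrogen, a vinyl group, the oxygen O2 and the carbon C1. C1 is the inner carbon of an ethynyl group. N3 has a formal positive charge, O2 a formal negative one. O2 is bonded to N3 alone.

Now the product, `C#[C:1][O:2][NH:3]C=C`. Here O2 stands between C1 and N3. The formal charges are gone. The ethynyl group hangs on oxygen, and N3 keeps its hydrogen and its vinyl group.

I list the changes. O2-C1 forms. N3-C1 breaks. The bond between N3 and O2 stays in both drawings. So the three reacting atoms, C1, O2 and N3, make a ring of three atoms at the transition state. The ethynyl carbon moves from nitrogen to the neighbouring oxygen.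

My questions are these. How do the two bonds stand as the energy comes to its top? Where on the path does the transition state lie? Which of the two bonds has come further there? How high is the barrier?

I fix my terms. On bonds: by bond order is meant the Wiberg bond order in the IAO basis. On energies: unless something else is named, an energy here is an electronic energy at B3LYP-D3(BJ)/def2-SVP in the gas phase, and a barrier is counted from the minimum at the reactant end of the path.

I walk the path from the reactant end. The thing to watch is the distance from O2 to C1, and beside it the bond that holds C1 on nitrogen. The calculation gives a point near the top: at 26% of the stretch of the path in which the bonds change the electronic energy at B3LYP-D3(BJ)/def2-SVP in the gas phase is 20.2 kcal/mol above the minimum at the reactant end of the path, with O2-C1 at 1.66 Å (bond order 0.48), N3-C1 at 1.42 Å (0.88).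

Where is the saddle itself? According to the calculation, the transition state comes at 30% of the stretch of the path in which the bonds change. And the position, by the bonds? The calculation says that judged by how far the bond changes have come, the transition state is early.

Which bond has come further at that place? By the computed bond orders, at the transition state, O2-C1 is further along than N3-C1.

Is there a pause on the way, or a single sweep? The calculation finds that along the path the bonds change in one stage.

I go on past the saddle. Now I look at the three-membered ring again, at both bonds to C1. The calculation gives that at 49% of the stretch of the path in which the bonds change the electronic energy at B3LYP-D3(BJ)/def2-SVP in the gas phase is 18.3 kcal/mol above the minimum at the reactant end of the path, with O2-C1 at 1.45 Å (bond order 0.79), N3-C1 at 1.52 Å (0.64).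

The markers for each bond come next. For the new bond, the calculation gives that O2-C1 is half changed at 35% of the stretch of the path in which the bonds change. For the old one, N3-C1 is half changed at 59% of that stretch.

The height remains. For the climb the calculation gives a barrier of 20.3 kcal/mol in electronic energy above the minimum at the reactant end of the path at B3LYP-D3(BJ)/def2-SVP in the gas phase. On the same geometries, the second level gives a barrier of 23.8 kcal/mol in electronic energy above the minimum at the reactant end of the path at ωB97M-V/def2-TZVP//B3LYP-D3(BJ)/def2-SVP in the gas phase.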